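`C[C:4](C)(/[CH:1]=[CH:5]/c1ccccc1F)[S:8][C:3]#[N:7]`

A ring of six reacting atoms, C4, C1, C5, N7, C3 and S8, carries the bond changes at the saddle point of the step `C[C:4](C)(/[CH:1]=[CH:5]/c1ccccc1F)[S:8][C:3]#[N:7]>>C[C:4](C)=[CH:1][C@H:5](c1ccccc1F)[N:7]=[C:3]=[S:8]`.

In the reactant, C4 bears two methyl groups and the sulfur S8, and S8 is joined to the cyano carbon C3. C4 is also bonded to C1, which is double-bonded to C5, and C5 carries the fluorinated benzene ring. One bond forms and one breaks as drawn: N7-C5 forms and S8-C4 breaks. C4-C1 rises to a double bond, and C1-C5 drops to a single bond. At the other end of the chain of atoms, C3-S8 rises to a double bond, and N7-C3 drops to a double bond. The step drawn here, read from left to right, is a [3,3]-sigmatropic rearrangement of an allylic cyanate or thiocyanate to an isocyanate or isothiocyanate.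

The saddle point and the minima on both sides were optimised at B3LYP-D3(BJ)/def2-SVP, and every other level named below is a single point on those geometries. How high is the barrier at the geometry's own level? What does each single-point level do to it? And what reaction energy belongs to each level?

Energies are given in electronic energy at B3LYP-D3(BJ)/def2-SVP in the gas phase and a barrier is counted from the reactant at its lowest located minimum, unless something else is named.

The first single point keeps the basis set of the optimisation and changes the functional. Set against B3LYP-D3(BJ)/def2-SVP, PBE0-D3(BJ)/def2-SVP//B3LYP-D3(BJ)/def2-SVP raises the barrier, counted from the reactant at its lowest located minimum, by 3.6 kcal/mol; both barriers are in electronic energy in the gas phase. Two levels then share a common basis set, and the first of this pair is taken next. Set against B3LYP-D3(BJ)/def2-SVP, M06-2X/6-311+G(d,p)//B3LYP-D3(BJ)/def2-SVP raises the barrier, counted from the reactant at its lowest located minimum, by 8.0 kcal/mol; both barriers are in electronic energy in the gas phase. The second of the pair comes now. Set against B3LYP-D3(BJ)/def2-SVP, ωB97X-D/6-311+G(d,p)//B3LYP-D3(BJ)/def2-SVP raises the barrier, counted from the reactant at its lowest located minimum, by 6.6 kcal/mol; both barriers are in electronic energy in the gas phase. The closing level has a functional and a basis set of its own. Set against B3LYP-D3(BJ)/def2-SVP, ωB97M-V/def2-TZVP//B3LYP-D3(BJ)/def2-SVP raises the barrier, counted from the reactant at its lowest located minimum, by 8.9 kcal/mol; both barriers are in electronic energy in the gas phase.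

The barriers themselves come in the same order. The calculation gives the step a barrier that comes to 13.9 kcal/mol in electronic energy above the reactant at its lowest located minimum at B3LYP-D3(BJ)/def2-SVP in the gas phase. The single point that keeps the basis set yields a barrier that comes to 17.5 kcal/mol in electronic energy above the reactant at its lowest located minimum at PBE0-D3(BJ)/def2-SVP//B3LYP-D3(BJ)/def2-SVP in the gas phase. The first of the pair on the common basis set returns a barrier that comes to 21.9 kcal/mol in electronic energy above the reactant at its lowest located minimum at M06-2X/6-311+G(d,p)//B3LYP-D3(BJ)/def2-SVP in the gas phase. Its partner returns a barrier that comes to 20.5 kcal/mol in electronic energy above the reactant at its lowest located minimum at ωB97X-D/6-311+G(d,p)//B3LYP-D3(BJ)/def2-SVP in the gas phase. The closing level yields a barrier that comes to 22.8 kcal/mol in electronic energy above the reactant at its lowest located minimum at ωB97M-V/def2-TZVP//B3LYP-D3(BJ)/def2-SVP in the gas phase.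

Now the reaction energies, which connect the reactant to the allyl-shifted product with its new stereocentre at C5. The geometry's own level assigns the step a -8.3 kcal/mol reaction energy in electronic energy between the reactant and the product, each at its lowest located minimum at B3LYP-D3(BJ)/def2-SVP in the gas phase. The single point that keeps the basis set yields a -9.7 kcal/mol reaction energy in electronic energy between the reactant and the product, each at its lowest located minimum at PBE0-D3(BJ)/def2-SVP//B3LYP-D3(BJ)/def2-SVP in the gas phase. The first of the pair on the common basis set returns a -3.3 kcal/mol reaction energy in electronic energy between the reactant and the product, each at its lowest located minimum at M06-2X/6-311+G(d,p)//B3LYP-D3(BJ)/def2-SVP in the gas phase. Its partner returns a -6.1 kcal/mol reaction energy in electronic energy between the reactant and the product, each at its lowest located minimum at ωB97X-D/6-311+G(d,p)//B3LYP-D3(BJ)/def2-SVP in the gas phase. The closing level yields a -2.3 kcal/mol reaction energy in electronic energy between the reactant and the product, each at its lowest located minimum at ωB97M-V/def2-TZVP//B3LYP-D3(BJ)/def2-SVP in the gas phase.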